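Which number is "the barrier" of this step, when one saddle point can be quoted in several ways?

Let us go slowly, and start with the drawing, `COC[C:1]1=[C:5](C(C)(C)C)[O:2][C:8](=[O:3])[C:6]1=[O:7]>>COC[C:1]([C:5](C(C)(C)C)=[O:2])=[C:6]=[O:7].[C-:8]#[O+:3]`, and with the groups on the reacting atoms. The reactant holds a five-membered ring with one oxygen in it. C1 carries the methoxymethyl group and C5 carries the tert-butyl group, and these two carbons are joined by the ring's double bond. O2 links C5 to C8, C8 bears the carbonyl oxygen O3, and C6 bears the carbonyl oxygen O7. Two bonds must break: O2-C8 and C8-C6. That frees C8 with O3 as carbon monoxide, and C8-O3 rises to a triple bond. In the open chain that remains, O2-C5 rises to a double bond, C1-C5 drops to a single bond and C6-C1 rises to a double bond. The step drawn here, read from left to right, is a loss of carbon monoxide from a furan-2,3-dione to an alpha-oxoketene.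

Now your question splits in two. From which point is the count made? And what becomes of the number when the level changes while the geometries stay as they are? We fix a convention to begin with: barriers are counted from the reactant at its lowest located minimum; unless something else is named they are given in electronic energy, in the gas phase, at ωB97M-V/def2-TZVP//B3LYP-D3(BJ)/def2-SVP. Counted in that way, the step has a barrier in electronic energy above the reactant at its lowest located minimum at ωB97M-V/def2-TZVP//B3LYP-D3(BJ)/def2-SVP in the gas phase that comes to 33.9 kcal/mol. The path also has a minimum at its reactant end, and that is a starting point of its own. Counted from there, the step has a barrier in electronic energy above the minimum at the reactant end of the path at ωB97M-V/def2-TZVP//B3LYP-D3(BJ)/def2-SVP in the gas phase that comes to 33.9 kcal/mol.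

Now keep the structures and ask what each level makes of them. With the saddle point and the minima on both sides kept as optimised at B3LYP-D3(BJ)/def2-SVP, the barrier in electronic energy above the reactant at its lowest located minimum in the gas phase comes to 34.4 kcal/mol at B3LYP-D3(BJ)/def2-SVP, 33.8 kcal/mol at B3LYP/6-31G(d), 33.1 kcal/mol at B3LYP-D3(BJ)/6-31G(d), 39.9 kcal/mol at ωB97X-D/def2-SVP and 33.9 kcal/mol at ωB97M-V/def2-TZVP. Each of these can also be read as a shift from the level of the geometries. Going along the row, set against B3LYP-D3(BJ)/def2-SVP, B3LYP/6-31G(d)//B3LYP-D3(BJ)/def2-SVP moves the barrier, counted from the reactant at its lowest located minimum, by 0.6 kcal/mol, which counts as about the same, both in electronic energy in the gas phase. Next in the row, set against B3LYP-D3(BJ)/def2-SVP, B3LYP-D3(BJ)/6-31G(d)//B3LYP-D3(BJ)/def2-SVP lowers the barrier, counted from the reactant at its lowest located minimum, by 1.3 kcal/mol, both in electronic energy in the gas phase. Last in the row, set against B3LYP-D3(BJ)/def2-SVP, ωB97X-D/def2-SVP//B3LYP-D3(BJ)/def2-SVP raises the barrier, counted from the reactant at its lowest located minimum, by 5.5 kcal/mol, both in electronic energy in the gas phase.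

Where does the step lead? The step ends with a reaction energy of 16.6 kcal/mol in electronic energy between the minima at the two ends of the path at ωB97M-V/def2-TZVP//B3LYP-D3(BJ)/def2-SVP in the gas phase. The same path also carries a reaction energy of 23.0 kcal/mol in electronic energy between the minima at the two ends of the path at B3LYP-D3(BJ)/def2-SVP in the gas phase.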